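What the forecaster could see: the structures, the bonds that change, the level, the medium and what was asked. What it could not see: any number of the calculation.

The step as drawn: `N#C[c:2]1[cH:7][cH:6]o[cH:3]1.COC(=O)[C:8](CO)=[CH2:5]>>COC(=O)[C@:8]1(CO)[C@@H:3]2O[C@@H:6]([CH:7]=[C:2]2C#N)[CH2:5]1`

The step drawn here, read from left to right, is a Diels-Alder reaction.

Partner A is `N#C[c:2]1[cH:7][cH:6]o[cH:3]1`, which bears C2, C3, C6 and C7, and partner B is `[CH2:5]=[C:8](CO)C(=O)OC`, which bears C5 and C8.

Reading the labels first. Partner A is a five-membered ring with one oxygen. C3 and C6 are the two ring carbons bonded to that oxygen, C2 carries the cyano group and sits next to C3, and C7 links C2 to C6. In partner B, C5 is the methylene end of the double bond, and C8 carries the ester group and the hydroxymethyl group. C6-C5 and C3-C8 form, the two new bonds of the step. The new carbon ring has six atoms: C3, C2, C7, C6, C5 and C8. In the product the oxygen bridges C3 and C6, and C8 is a quaternary carbon. C7-C2 rises to a double bond. C5-C8, C6-C7 and C2-C3 each drop to a single bond.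

Now the forecast. The forecaster expected the two forming bonds to be quite unequal. It reasoned that C5 would be easy to approach as a small methylene end. It thought C6 would be the less perturbed end of the ring, so that C6-C5 should be the shorter bond. The forecaster argued that the two groups on C8 and the polarisation of the double bond should keep C3-C8 long. It thought the cyano group on the neighbouring C2 would add to the difference.

The forecaster reasoned that partner A should be a reluctant diene because the ring would have to surrender its delocalisation on the way to the transition state. It argued that the cyano group would withdraw density from the ring and leave a still poorer diene for a partner that already bears an ester group. The forecaster expected that mismatch to push the barrier above that of a simple diene with the same kind of partner. It reasoned that this reaction would release only a limited amount of energy, so it judged that the transition state would not be early. The forecaster concluded that the transition state would be central overall, with one bond far along and the other still open.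

Now to the calculation itself. What kind of path is this? The saddle point has a single imaginary frequency of 522i cm-1, and the path has a single stage.

How short are the new bonds there? The optimised structure has a C6-C5 distance of 2.00 Å at the transition state. The forecast of 2.10 Å for C6-C5 turned out 0.10 Å too long, which counts as a hit. The other forming bond stands at a C3-C8 distance of 2.27 Å. The forecast of 2.48 Å for C3-C8 turned out 0.21 Å too long. For scale, the end of the path has a C6-C5 distance of 1.56 Å at the product end of the path and a C3-C8 distance of 1.59 Å.

By bond order is meant the Wiberg bond order in the IAO basis, by charge the IAO charge, at B3LYP-D3(BJ)/def2-SVP. The two forming bonds carry a bond order of 0.51 for C6-C5 at the transition state and a bond order of 0.34 for C3-C8. C6-C5 has covered 53% of the way to its product bond order, and C3-C8 has covered 37% of the way to its product bond order. On average the two forming bonds stand at 45% of their change in bond order. The blind forecast that the transition state would be central holds: this is a central transition state.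

What of the bonds already present? Around the ring the calculation shows a bond order of 1.48 for C7-C2 at the transition state, a bond order of 1.26 for C6-C7 and a bond order of 1.24 for C2-C3. The double bond of partner B stands at a bond order of 1.36 for C5-C8.

Which way does charge go? Partner A has given up 0.10 e of charge at the transition state, and partner B has taken up 0.10 e of charge at the transition state.

For the energies that now come in, the setting, unless another is named: enthalpy, ωB97M-V/def2-TZVP//B3LYP-D3(BJ)/def2-SVP, the gas phase, with a barrier measured from the separated molecules. This step's numbers are for its exo transition state, which lies above the endo one. On the frontier orbitals, the gap from the HOMO of partner A to the LUMO of partner B at B3LYP-D3(BJ)/def2-SVP, 5.7 eV, is smaller than the gap from the HOMO of partner B to the LUMO of partner A at B3LYP-D3(BJ)/def2-SVP, 6.2 eV.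

Next, the cost of bringing the two partners into shape. The electronic distortion energy of partner B at B3LYP-D3(BJ)/def2-SVP in the gas phase, 15.2 kcal/mol, is smaller than that of partner A, 22.4 kcal/mol. Once the two partners interact, the 22.4 kcal/mol of electronic energy to distort partner A, the 15.2 kcal/mol of electronic energy to distort partner B and the electronic interaction energy of -20.2 kcal/mol between them add up to the barrier of 17.4 kcal/mol in electronic energy above the separated molecules at B3LYP-D3(BJ)/def2-SVP in the gas phase.

Across the whole step the calculation has a reaction energy of -10.8 kcal/mol at ωB97M-V/def2-TZVP//B3LYP-D3(BJ)/def2-SVP in the gas phase, in enthalpy, between the separate, relaxed molecules of the two sides. The climb comes out as a 21.5 kcal/mol barrier at ωB97M-V/def2-TZVP//B3LYP-D3(BJ)/def2-SVP in the gas phase, in enthalpy, above the separated molecules. The blind forecast of 22.0 kcal/mol for the barrier in enthalpy above the separated molecules at ωB97M-V/def2-TZVP//B3LYP-D3(BJ)/def2-SVP in the gas phase turned out 0.5 kcal/mol too high, which counts as a hit.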